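The bonds that have to be made in `C[C:5](C)=[S+:6][O-:1].C[C:9]#[C:3]c1ccccc1Cl>>C[C:5]1(C)[S:6][O:1][C:9](C)=[C:3]1c1ccccc1Cl` are C5-C3 and O1-C9. Two further bonds change as drawn: C5-S6 drops to a single bond, and C3-C9 goes from a triple bond to a double bond. S6-O1 is drawn as a single bond on both sides. As drawn, from left to right, this step is a 1,3-dipolar cycloaddition of a sulfine (a thiocarbonyl oxide) to an alkyne.

What does the sulfine bring to the step? In `C[C:5](C)=[S+:6][O-:1]` the reacting atoms are a chain of three: C5, S6 and O1. C5 is joined to S6 by a double bond, and S6 is joined to O1 by a single bond. S6 carries the formal positive charge and O1 the formal negative charge. C5 bears two methyl groups and no hydrogen. O1 is a terminal atom, bonded to S6 alone.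

What does the alkyne bring? In `C[C:9]#[C:3]c1ccccc1Cl` the triple bond joins C3 and C9, and neither carbon bears a hydrogen. C9 bears a methyl group. C3 bears a phenyl ring, and that ring has a chlorine atom on the carbon next to the one bonded to C3. The two ends of the triple bond thus carry different groups.

Which end of the alkyne meets which end of the sulfine? As drawn, C5 is joined to C3, and O1 is joined to C9. The carbon with the two methyl groups therefore comes to stand next to the carbon with the chlorinated phenyl ring, and the oxygen next to the carbon with the single methyl group.

What stands at the end of the step? The product `C[C:9]1=[C:3](c2ccccc2Cl)[C:5](C)(C)[S:6][O:1]1` holds a ring of five atoms, which runs C5, S6, O1, C9, C3 and back to C5. It carries no formal charges. C3 and C9 are joined by the double bond of the ring. C3 keeps the chlorinated phenyl ring, and C9 keeps its methyl group and is now bonded to O1 as well. C5 keeps both methyl groups and is bonded to S6 and C3. S6 stands between C5 and O1, with a single bond to each.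

What lies between the two ends? At the saddle point the reacting atoms C5, S6, O1, C9 and C3 form a ring of five atoms. How far have C5-C3 and O1-C9 come at that point?

A bond's progress is the share made of its change in Wiberg bond order from end to end of the path; the energies, electronic, in the gas phase, at B3LYP-D3(BJ)/def2-SVP, count from the complex of the two partners. 23.3 kcal/mol is the barrier, -45.3 kcal/mol the reaction energy. The saddle point has C5-C3 at 2.39 Å (bond order 0.27) and O1-C9 at 1.98 Å (bond order 0.38).

31%: so far, on the mean, the two forming bonds have come at the saddle point; over 405 steps of the class, computed alike, the median is 30%, and the middle eight tenths run from 28% to 31%: this step lies at the upper edge of that span, within a point of its end. Halved at the median of their reaction energies, -57.5 kcal/mol, these steps show a median of 29% at the saddle points of the more downhill half and of 30% in the other half: within a point of each other: in this class the two halves do not part; this step is of the less downhill half. Three classes, computed alike and ordered by their median reaction energies, each with that median and, behind it, the median of how far the bonds have come at its saddle points: this step's own class, 405 steps: -57.5 kcal/mol, 30%; 415 steps of the kind a 1,3-dipolar cycloaddition of a nitrone to an alkene: -20.9 kcal/mol, 39%; 158 steps of the kind a loss of carbon monoxide from a furan-2,3-dione to an alpha-oxoketene: +18.8 kcal/mol, 69%. Eight of ten or more of the steps of this step's class keep within 2 points of its median; allow for as much on a next step of the class. Oxidised sulfur needs a larger basis than def2-SVP. With the geometries unchanged, a better level, ωB97M-V/def2-TZVP, gives this step a barrier of 30.3 kcal/mol and a reaction energy of -39.3 kcal/mol. At ωB97M-V/def2-TZVP the median reaction energy for this step's class would be about -50 kcal/mol in place of -57.5 kcal/mol.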